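`CC(C)O[C:3]1=[C:2](C)[CH2:9][S@:8](=O)[O:5][CH2:1]1>>CC(C)O[C:3]([C:2](C)=[CH2:9])=[CH2:1].O=[S:8]=[O:5]`

`COC(=O)[C:3]1=[C:2](C)[CH2:9][S@@:8](=O)[O:5][CH2:1]1>>COC(=O)[C:3]([C:2](C)=[CH2:9])=[CH2:1].O=[S:8]=[O:5]`

One class holds both reactions shown: taken from left to right as drawn, either one is a retro-hetero-Diels-Alder loss of sulfur dioxide from a sultine to a diene.

The single change between the two structures is the group on C3: an isopropoxy group, bound through its oxygen, in the isopropoxy member, and a methoxycarbonyl group, bound through its carbonyl carbon, in the methoxycarbonyl member. On the left-hand side of each reaction stands one molecule, a six-membered sultine ring that runs C1, C3, C2, C9, S8, O5 and back to C1, with a further oxygen on S8 outside the ring. On the right-hand side stand two molecules: an open-chain diene with C1 and C9 as its methylene ends, and sulfur dioxide, made up of S8, O5 and that further oxygen. In both members, C9-S8 breaks and C1-O5 breaks. C9-C2 rises to a double bond, C3-C1 rises to a double bond, and O5-S8 rises to a double bond. C2-C3 drops to a single bond. On the left-hand side, the changed group sits on C3, itself an atom whose bonds change, and next to C1, the carbon that carries O5. On the right-hand side, it sits on C3 as an inner carbon of the diene, bonded to C1 and C2.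

Either member's reaction energy is a difference between the separate, relaxed molecules of the two sides: right-hand side less left-hand side; a difference of 1.0 kcal/mol or less is too close to call; above that, the lower reaction energy is the more negative or less positive one; the structures of reactants and products were optimised once, at B3LYP-D3(BJ)/def2-SVP, and both levels use them; only the level changes; the reaction energies stay electronic and in the gas phase.

For the reaction energy at B3LYP/def2-SVP the calculation returns 5.1 kcal/mol for the isopropoxy member and 10.2 kcal/mol for the methoxycarbonyl member; the isopropoxy member's reaction energy is the lower of the two, by 5.1 kcal/mol.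

At B3LYP-D3(BJ)/def2-SVP, 13.4 kcal/mol is computed as the reaction energy of the isopropoxy member, 16.9 kcal/mol as that of the methoxycarbonyl member: the isopropoxy member is lower in reaction energy by 3.5 kcal/mol.

Run the methoxycarbonyl member's reaction forwards and the isopropoxy member's backwards, on paper: the energy of that exchange is the methoxycarbonyl member's reaction energy less the isopropoxy member's.

On going from B3LYP/def2-SVP to B3LYP-D3(BJ)/def2-SVP the reaction energy of the isopropoxy member shifts by +8.3 kcal/mol, the one of the methoxycarbonyl member by +6.7 kcal/mol: the difference goes from +5.1 kcal/mol to +3.5 kcal/mol, a change of 1.6 kcal/mol.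

For 306 counted pairs from 266 reactions of the class, signs aside, the median is 7.6 kcal/mol for a reaction energy's shift and 0.2 kcal/mol for a difference's change, and 0.7 kcal/mol bounds the change in eight pairs out of ten; ranking is possible at B3LYP/def2-SVP for 151 pairs: at B3LYP-D3(BJ)/def2-SVP the ranking comes out the same in 142, opposite in none, too close to call in 9; this pair is one of the pairs counted for the class.

Given a further pair from this class, estimate the difference at B3LYP-D3(BJ)/def2-SVP by the one at B3LYP/def2-SVP; eight times out of ten the two lie within 0.7 kcal/mol; the ranking is kept in 142 of 151 ranked pairs; a difference changes by 0.2 kcal/mol in the median, a reaction energy on its own shifts by 7.6 kcal/mol: at least twice as much; the accuracy of either level is not what these counts test.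

Carried over unchanged, this pair's difference would be off by 1.6 kcal/mol, outside the 0.7 kcal/mol allowed; and the isopropoxy member keeps the lower reaction energy from B3LYP/def2-SVP to B3LYP-D3(BJ)/def2-SVP.

How often such an estimate holds was counted on some computed cases of the class; for further cases it may hold less often.

The def2-SVP basis is too small for the bonds of oxidised sulfur. The reaction energies are better taken from ωB97M-V/def2-TZVP, which on the same geometries gives +5.6 kcal/mol for the isopropoxy member and +9.9 kcal/mol for the methoxycarbonyl member.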